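What has to happen to the bonds in `O=[c:2]1[o:3][n:7][c:4]([CH2:8]CC(F)F)[o:9]1>>O=[C:2]=[O:3].FC(F)C[CH2:8][N:7]=[C:4]=[O:9]`, and where on its path does the saddle point of this step lie?

Let us start with the bonds. One bond forms and three break: C8-N7 is the new bond, and C8-C4, N7-O3 and C2-O9 break. As drawn, from left to right, this step is a loss of carbon dioxide from a dioxazolone to an isocyanate (the Lossen type).

Now take the structures one at a time, atom by atom. The reactant is `O=[c:2]1[o:3][n:7][c:4]([CH2:8]CC(F)F)[o:9]1`, a neutral five-membered ring with the atoms C2, O3, N7, C4 and O9 in that order around it. C2 sits between the two ring oxygens, O3 and O9, and carries a carbonyl oxygen outside the ring; that oxygen has no label of its own. N7 has two neighbours, O3 and C4, and bears neither a hydrogen nor a group. C4 stands between N7 and O9, and it is the one ring atom that carries a chain.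

That chain begins with the methylene carbon C8. C8 is joined to a second methylene carbon, and that one to a carbon with two fluorine atoms and one hydrogen, a difluoromethyl end. The carbon with the fluorine atoms lies two bonds from C8 and three bonds from C4.

Now read across to the products. The breaking of N7-O3 and C2-O9 opens the ring at two places and divides its atoms into two sets. One set is C2, O3 and the carbonyl oxygen: this is carbon dioxide, `O=[C:2]=[O:3]`, and in it O3-C2 rises to a double bond. The other set is N7, C4 and O9, and the chain goes with it: this is the isocyanate `FC(F)C[CH2:8][N:7]=[C:4]=[O:9]`, in which C4-O9 rises to a double bond. N7 and C4 stay joined by the double bond that they have in the ring as drawn.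

The chain changes its point of attachment: in the reactant C8 is bonded to C4, in the isocyanate to N7. C8 keeps its two hydrogens and its bond to the second methylene carbon. O9, a ring member in the reactant, is the terminal oxygen on C4 in the isocyanate, and the difluoromethyl end reaches the product with its bonds as drawn in the reactant.

Energies are electronic, at B3LYP-D3(BJ)/def2-SVP in the gas phase, counted from the minimum at the reactant end of the path; how far a bond has come means the share made of its change in Wiberg bond order between the path's two ends. The barrier comes to 38.5 kcal/mol, the reaction energy to -44.1 kcal/mol. The saddle point has C8-N7 at 2.20 Å (bond order 0.14), C8-C4 at 1.56 Å (bond order 0.82), N7-O3 at 1.92 Å (bond order 0.35) and C2-O9 at 2.24 Å (bond order 0.15). There the four forming and breaking bonds have come 46% of their way on the mean; in its class, 65 steps computed alike, the median is 45% and eight of ten lie between 44% and 46%: this step lies at the upper edge of that span, within a point of its end. These steps split at their median reaction energy, -46.0 kcal/mol: the more downhill half has its saddle points at a median of 45%, the other half at 46%: within a point of each other: in this class the two halves do not part; this step is of the less downhill half. Over 87 classes computed alike the classes' saddle points lie at a median of 27% in the most downhill third of the classes, by their median reaction energies (-107.9 kcal/mol to -31.5 kcal/mol), of 39% in the middle third and of 51% in the third at the uphill end (-9.5 kcal/mol to +39.7 kcal/mol); this step's class, at -46.0 kcal/mol, stands in the first third; for related steps textbooks know this direction, the more downhill the earlier the saddle point, as the Hammond postulate. Eight of ten or more of the steps of this step's class keep within one point of its median; allow for as much on a next step of the class.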